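`C=[C:5]([C:9](=O)O)[C:7](O)=[O:6]`

At the saddle point the reacting atoms C5, C7, O6 and C9 form a ring of four atoms, and the reaction as drawn is `C=[C:5]([C:9](=O)O)[C:7](O)=[O:6]>>C=[C:5]=[C:7](O)[O:6][C:9](=O)O`. Sorted by what happens to the bonds, this step stands with steps that start from one molecule, from two public data sets, recomputed at one level, in which likewise a carbon-oxygen bond forms, a carbon-carbon bond breaks, a carbon-carbon single bond becomes a double bond and a carbon-oxygen double bond becomes a single bond. Of a structure only the changing bonds, and which of them have an atom in common, decide on membership; 10 non-hydrogen atoms is the largest member's size. The reactant `C=[C:5]([C:9](=O)O)[C:7](=[O:6])O` is one molecule with a central carbon, C5, that has three carbon neighbours: a methylene carbon through a double bond, and C7 and C9 through single bonds. C7 and C9 are the carbons of two carboxylic acid groups on that same atom, each with one hydroxyl group and one doubly bonded oxygen; the doubly bonded oxygen on C7 is O6. Four bonds change between these labelled atoms. C9-C5 breaks and the new bond C9-O6 forms. C7-C5 rises to a double bond, and C7-O6 drops to a single bond. The product `C=[C:5]=[C:7](O)[O:6][C:9](=O)O` has a chain of three carbons joined by two consecutive double bonds: the methylene carbon, C5 and C7. C5 now bears nothing beyond those two double bonds. C7 bears its hydroxyl group and O6, which now bridges C7 and C9, and C9 now bears three oxygens.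
Both barriers count from the minimum at the reactant end of the path, at B3LYP-D3(BJ)/def2-SVP in the gas phase, with geometries and harmonic frequencies of that level; in this class one molecule passes through the saddle point. Vibrations keep half a quantum each even at absolute zero: the zero-point energy; its change on the way to the saddle point goes into the barrier. This step's barrier: 82.0 kcal/mol in electronic energy, 79.1 kcal/mol with zero-point energy; the correction is -2.9 kcal/mol. Among 244 steps of this class the correction runs from -3.3 kcal/mol to -1.3 kcal/mol in four cases of five, with -2.4 kcal/mol as its median; the step told here lies inside that range. The rule to carry over: electronic barrier less 2.4 kcal/mol gives the barrier with zero-point energy, within 1.1 kcal/mol for at least four in five counted steps. Checked on this step itself: 79.6 kcal/mol from the rule, 79.1 kcal/mol from the calculation, a distance of 0.5 kcal/mol, inside the margin.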